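`CC[N+:9](=[CH2:2])[O-:4].CO[CH:3]=[CH2:1]`

An ethyl group sits on N9 of the nitrone `CC[N+:9](=[CH2:2])[O-:4]`, and a methoxy group sits on C3 of the alkene `CO[CH:3]=[CH2:1]`; the drawn product is `CC[N:9]1[CH2:2][CH2:1][C@H:3](OC)[O:4]1`. The step drawn here, read from left to right, is a 1,3-dipolar cycloaddition of a nitrone to an alkene. In the nitrone, N9 carries a formal positive charge and is bonded to O4, which carries a formal negative charge; N9 also has a double bond to C2, a methylene end. In the alkene, C1 is a methylene end, and C3 bears one hydrogen beside its methoxy oxygen. Two bonds form: C2-C1 joins the two methylene ends, and O4-C3 joins the nitrone oxygen to the methoxy-bearing carbon. C2-N9 drops to a single bond, and C1-C3 drops to a single bond. The product has no formal charges, and its five-membered ring runs N9, C2, C1, C3, O4, with C3 a stereocentre as drawn.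

The zero of every barrier is the separated molecules; no structure was relaxed in a solvent model: each such model acts on the gas-phase geometries as they are; one level serves throughout, B3LYP-D3(BJ)/def2-SVP, and the energies are electronic. The barrier of this step is 7.3 kcal/mol in the gas phase, 10.5 kcal/mol in a conductor-like polarizable continuum model of acetonitrile; the shift with the change of medium is +3.2 kcal/mol. Among the steps counted for the class, 489 in all, the median shift of the barrier is +3.0 kcal/mol; eight of ten lie between +1.6 kcal/mol and +4.4 kcal/mol; this step belongs to those counted and lies within that span. With a further step of the class in view, to get the barrier in the conductor-like model of acetonitrile, add 3.0 kcal/mol to the one in the gas phase; the margin on that is 1.4 kcal/mol (so far does the span reach from its median); the margin tells how well the one medium's barrier can stand in for the other's, nothing on the continuum model's accuracy. With this step's own numbers the rule reads 7.3 kcal/mol plus 3.0 kcal/mol, or 10.3 kcal/mol; the calculation in the conductor-like model of acetonitrile gives 10.5 kcal/mol; the two lie 0.2 kcal/mol apart, inside the margin; the barrier in the gas phase, left as it is, lies 3.2 kcal/mol from the value computed in the conductor-like model of acetonitrile.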